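`CO[C:4]1=[C:9](C(C)(C)C)[CH2:5][O:2][C:7](=O)[CH2:1]1>>CO[C:4]([C:9](C(C)(C)C)=[CH2:5])=[CH2:1].O=[C:7]=[O:2]`

`CCC[C:9]1=[C:4](OC)[CH2:1][C:7](=O)[O:2][CH2:5]1>>CCC[C:9]([C:4](OC)=[CH2:1])=[CH2:5].O=[C:7]=[O:2]`

Read from left to right, both reactions drawn here are of one class: each is a retro-hetero-Diels-Alder loss of carbon dioxide from a 3,6-dihydro-2-pyranone to a diene.

Common to both reactions is the six-membered ring of a cyclic ester, built from C1, C4, C9, C5, O2 and C7. C7 is the carbonyl carbon, bonded to the ring oxygen O2 and to the methylene carbon C1; O2 is bonded in turn to the methylene carbon C5. The ring double bond joins C4 and C9, and C4 carries a methoxy group in each molecule. Two ring bonds break, C1-C7 and C5-O2, in the tert-butyl member and the propyl member alike, and no new bond forms between separate atoms. Among the remaining bonds, C1-C4 rises to a double bond, C9-C5 rises to a double bond, C4-C9 drops to a single bond, and O2-C7 rises to a double bond. The one group that is changed stands on C9: a tert-butyl group in the tert-butyl member, a straight propyl chain in the propyl member. C9 is an end of neither breaking bond, and it is directly bonded to C5, an end of C5-O2. The products are carbon dioxide, made up of C7, O2 and the carbonyl oxygen, and an open-chain diene with terminal methylene carbons C1 and C5, the methoxy group on C4 and the varied group on C9.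

The energies at both levels rest on the geometries optimised at B3LYP-D3(BJ)/def2-SVP; two barriers that lie 1.0 kcal/mol or less apart count as too close to call; the two barriers have the same kind of zero: the reactant at its lowest located minimum; all barriers here are electronic energies in the gas phase.

At B3LYP-D3(BJ)/def2-SVP, the tert-butyl member has a barrier of 28.2 kcal/mol and the propyl member one of 29.4 kcal/mol; between the two lies a gap of 1.2 kcal/mol, the tert-butyl member being the lower.

At B3LYP-D3(BJ)/def2-TZVP one finds a barrier of 25.1 kcal/mol for the tert-butyl member and of 26.5 kcal/mol for the propyl member, a gap of 1.4 kcal/mol with the tert-butyl member as the lower.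

The tert-butyl member's barrier moves by -3.1 kcal/mol from B3LYP-D3(BJ)/def2-SVP to B3LYP-D3(BJ)/def2-TZVP, the propyl member's by -2.9 kcal/mol: the gap (the propyl member's barrier less the tert-butyl member's) goes from +1.2 kcal/mol to +1.4 kcal/mol and so moves by 0.2 kcal/mol.

With 388 pairs of 307 reactions of this class counted, barriers move by 3.0 kcal/mol in the median, gaps by 0.4 kcal/mol, each taken without its sign; in eight of ten pairs the gap moves by 0.8 kcal/mol at most; taken over the 268 pairs whose gap is called at B3LYP-D3(BJ)/def2-SVP: the same order at B3LYP-D3(BJ)/def2-TZVP in 245, the other order in none, too close to call in 23; the class's count takes in this pair too.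

For a further pair of this class, carry the gap over from B3LYP-D3(BJ)/def2-SVP to B3LYP-D3(BJ)/def2-TZVP unchanged and allow 0.8 kcal/mol, which covers eight cases of ten; against a gap's 0.4 kcal/mol, a barrier's own median move is 3.0 kcal/mol: twice as much or more; these numbers are on the change of level alone, not on how true either level is.

Here the gap moves by 0.2 kcal/mol, which is within the allowance of 0.8 kcal/mol; the order of the two holds, with the tert-butyl member the lower at B3LYP-D3(BJ)/def2-SVP as at B3LYP-D3(BJ)/def2-TZVP.

How often such an estimate holds was counted on some computed cases of the class; for further cases it may hold less often.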